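`C[C:8](=[CH:10][CH-:5][N+:9](c1ccc(Br)cc1)=[CH2:4])[CH3:7]`

What does it take to make H7-C4 and break H7-C7 in `C[C:8](=[CH:10][CH-:5][N+:9](c1ccc(Br)cc1)=[CH2:4])[CH3:7]>>C[C:8](/[CH:10]=[CH:5]\[N:9](c1ccc(Br)cc1)[CH3:4])=[CH2:7]`, and how high is the barrier of that step? The step drawn here, read from left to right, is a [1,6] shift of hydrogen from a methyl group, cis to the dipole on the far carbon of the vinyl group, to the methylene end of a vinyl azomethine ylide, giving an N-methyl-1-aminodiene. The reactant is neutral overall and carries two formal charges, plus on N9 and minus on C5. N9 bears the para-bromophenyl ring and is double-bonded to C4, a methylene carbon with two hydrogens. C5 bears one hydrogen and is joined by a single bond to C10, which also bears one hydrogen and is double-bonded to C8. C8 carries two methyl groups, and the carbon of one of them is C7, which holds H7. Between C7 and C4 the chain runs through C8, C10, C5 and N9. In the same step, C7-C8 rises to a double bond, C10-C5 rises to a double bond, C8-C10 drops to a single bond and N9-C4 drops to a single bond. The product `[CH2:7]=[C:8](C)/[CH:10]=[CH:5]\[N:9]([CH3:4])c1ccc(Br)cc1` is uncharged at N9 and C5, with C4 now a methyl group on N9 and C7 a methylene end on C8. Counted from the reactant at its lowest located minimum: electronic energies, gas phase, geometries from B3LYP-D3(BJ)/def2-SVP throughout. At B3LYP-D3(BJ)/def2-SVP this step's barrier is 4.1 kcal/mol, at B3LYP-D3(BJ)/def2-TZVP 6.5 kcal/mol: a move by +2.4 kcal/mol. The moves of 127 steps computed alike in its class have the median +2.2 kcal/mol; eight of ten moves range from +1.8 kcal/mol to +2.5 kcal/mol: this step lies inside that span. The class's median added to the barrier at B3LYP-D3(BJ)/def2-SVP estimates the barrier at B3LYP-D3(BJ)/def2-TZVP for a next step computed alike, 0.4 kcal/mol being the allowance: in eight of ten cases or more a counted step stayed within the allowance. By themselves this step's two barriers differ by 2.4 kcal/mol; the sum comes to 6.3 kcal/mol with the median, 0.2 kcal/mol away: within the allowance. The 127 steps counted include this step.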